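`[RhH:3]<-1(<-[C-:4]#[O+])(<-[C-]#[O+])(<-[P](C(C)(C)C)(C(C)(C)C)C(C)(C)C)<-[CH:5](=[CH2:1]1)c1c(c(no1)-c1ccc(OC)cc1)-c1ccc(cc1)OC`

I start with the organic partner: a vinyl group on an isoxazole ring, held side-on to Rh3 through C5 and C1. C5 sits on the ring carbon next to the ring oxygen. The two ring carbons beyond it each carry a methoxyphenyl group. Neither the ring oxygen nor the ring nitrogen touches the metal in the drawing. Here is the step: `[RhH:3]<-1(<-[C-:4]#[O+])(<-[C-]#[O+])(<-[P](C(C)(C)C)(C(C)(C)C)C(C)(C)C)<-[CH:5](=[CH2:1]1)c1c(c(no1)-c1ccc(OC)cc1)-c1ccc(cc1)OC>>[Rh:3](<-[P](C(C)(C)C)(C(C)(C)C)C(C)(C)C)(<-[C-]#[O+])([C@H:5](c1onc(-c2ccc(cc2)OC)c1-c1ccc(OC)cc1)[CH3:1])<-[C-:4]#[O+]`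

Behind energies and geometries stands OrbMol v2, a neural network potential.

I read the metal first. At the start Rh3 holds tri-tert-butylphosphine and two carbon monoxide ligands. H3 sits on Rh3 as well, and the carbon of one carbonyl carries the label C4.

The step is a hydride shift from rhodium to the end carbon of a bound alkene.

By the drawing, C1-H3 forms, and Rh3-H3 and Rh3-C1 break. I follow the atoms to the end of the drawing. C1 has become a methyl group on C5, and C5 alone holds Rh3, with a fixed handedness drawn at that carbon. The phosphine, both carbonyls and the isoxazole ring stay in place on paper. At the start the alkene lies across the line from Rh3 to H3, so its turn is part of the climb.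

The drawing leaves me with questions. How far has H3 left Rh3 at the top, and how far is it still from C1? Does the side-on hold survive up to that point? Does the alkene still look like an alkene there? Does the carbonyl C4 feel the shift? What does the climb cost, and does the step pay it back?

I take the hydrogen first. Rh3-H3 passes from 1.54 Å before the step to 1.61 Å at the saddle. C1-H3 passes from 1.53 Å at the saddle to 1.09 Å after the step. The angle Rh3-H3-C1 is 92° in the transition structure. Now the two alkene carbons on the metal. At the transition state Rh3-C1 comes to 2.26 Å, and at the transition state Rh3-C5 stands at 2.23 Å. C5-C1 comes to 1.43 Å in the transition state, against 1.40 Å before the step and 1.54 Å after the step. Then the carbonyl. Rh3-C4 moves from 1.93 Å before the step to 2.00 Å in the transition state.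

OrbMol v2 approximates ωB97M-V/def2-TZVPD; a small network trained at this level on like steps corrected the electronic energies.

I take the numbers in order.

Barriers count from the starting minimum, as gas-phase electronic energy.

The climb leads to a saddle point 13.3 kcal/mol above the start.

The barrier comes from one initial conformer.

One arrangement of the ligands was computed. The end lies 2.2 kcal/mol below the start. Electronic energies contain no zero-point energy, and a hydrogen moves in this step.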